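How does the ring close in `C[C:5]#[N+:1][O-:7].CN(C)[C:9]#[N:8]>>CN(C)[c:9]1[o:7][n:1][c:5](C)[n:8]1`: through C5-N8 and O7-C9 at once, or with one of these bonds ahead of the other?

As drawn, from left to right, this step is a 1,3-dipolar cycloaddition of a nitrile oxide to a nitrile.

Partner A is `C[C:5]#[N+:1][O-:7]`, which bears N1, C5 and O7, and partner B is `CN(C)[C:9]#[N:8]`, which bears N8 and C9. In partner A, C5 carries a methyl group and is triple-bonded to N1, which bears O7. In partner B, C9 carries the dimethylamino group and is triple-bonded to N8. Two bonds have to form, with C5 joining N8 and O7 joining C9. No bond is drawn as breaking. Going around the product ring, the atoms run O7, N1, C5, N8 and C9, with the methyl group still on C5 and the dimethylamino group still on C9.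

How long are the new contacts at the transition state? There the reacting atoms form a ring of five atoms, and the optimised structure has C5-N8 at 1.96 Å and O7-C9 at 2.40 Å at the transition state and a single imaginary frequency of 469i cm-1. For comparison, the path ends with a C5-N8 distance of 1.37 Å at the product end of the path and an O7-C9 distance of 1.34 Å.

How far has each new bond come? Bond orders are Wiberg bond orders in the IAO basis and charges are IAO charges, at B3LYP-D3(BJ)/def2-SVP. In these terms, C5-N8 has covered 29% of the way to its product bond order at the transition state, and O7-C9 has covered 14% of the way to its product bond order. Along the path O7-C9 lags behind C5-N8.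

What has become of the bonds already present in the partners? The computed structure carries N1-O7 with a bond order of 1.31 at the transition state, C5-N1 with a bond order of 2.10 and N8-C9 with a bond order of 2.49.

Where on the path does this point lie? The saddle point is early, and along the path the bonds change in one stage.

Which partner gives electrons to the other? In the calculation, partner B has given up 0.11 e of charge at the transition state, and partner A has taken up 0.11 e of charge at the transition state. The orbitals of the separate partners can be set beside this: the gap from the HOMO of partner A to the LUMO of partner B at B3LYP-D3(BJ)/def2-SVP, 7.8 eV, is larger than the gap from the HOMO of partner B to the LUMO of partner A at B3LYP-D3(BJ)/def2-SVP, 7.4 eV.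

How high is the climb to this point? Barriers are counted from the complex of the two partners; unless something else is named they are given in electronic energy, in the gas phase, at ωB97M-V/def2-TZVP//B3LYP-D3(BJ)/def2-SVP. The calculation arrives at a 21.2 kcal/mol barrier in electronic energy above the complex of the two partners at ωB97M-V/def2-TZVP//B3LYP-D3(BJ)/def2-SVP in the gas phase.

What does it cost to bend each partner into its shape at the transition state? The electronic distortion energy of partner A at B3LYP-D3(BJ)/def2-SVP in the gas phase, 24.8 kcal/mol, is larger than that of partner B, 3.2 kcal/mol. Against that cost stands an electronic interaction energy of -18.2 kcal/mol between the two distorted partners at the transition state at B3LYP-D3(BJ)/def2-SVP in the gas phase.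

Where does the step end? The closed ring lies at a reaction energy in electronic energy between the minima at the two ends of the path at ωB97M-V/def2-TZVP//B3LYP-D3(BJ)/def2-SVP in the gas phase that comes to -59.9 kcal/mol.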